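`C[C:6](=[O:1])/[CH:9]=[CH:4]\[O:8][CH:2]=O`

Begin with what stays the same in both reactions. Each starts from a chain you can read atom by atom: O1 is a carbonyl oxygen on C6, C6 also carries a methyl group and is joined to C9, C9 is double-bonded to C4, C4 carries O8, and O8 is bonded to C2, a carbonyl carbon. Here is the hydrogen member drawn as a reaction: `C[C:6](=[O:1])/[CH:9]=[CH:4]\[O:8][CH:2]=O>>C/[C:6]([O:1][CH:2]=O)=[CH:9]/[CH:4]=[O:8]`. What happens to C2? It moves from one end of the chain to the other: O1-C2 forms and O8-C2 breaks. Along the chain, C6-C9 and C4-O8 rise to double bonds, while O1-C6 and C9-C4 drop to single bonds. The same bonds change in the second reaction, where the reactant is `COC(=O)CC(=O)O/C=C\C(C)=O` and the product is `COC(=O)CC(=O)O/C(C)=C\C=O`.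

Now, what differs? One group, the one on C2: hydrogen in one member, (methoxycarbonyl)methyl in the other. That group stands on the reacting atom itself, the one atom shared by the bond that forms and the bond that breaks. Four questions, then. What does the group do to the barrier? How far have the two bonds at C2 come at the transition state? What charge does C2 carry there? Where does the step end?

Start with the energies. Energies are given in electronic energy at ωB97M-V/def2-TZVP//B3LYP-D3(BJ)/def2-SVP in the gas phase, unless something else is named, and a barrier is counted from the reactant at its lowest located minimum. In the calculation, from the hydrogen member to the (methoxycarbonyl)methyl member the barrier in electronic energy above the reactant at its lowest located minimum at ωB97M-V/def2-TZVP//B3LYP-D3(BJ)/def2-SVP in the gas phase goes up by 1.5 kcal/mol, from 15.9 kcal/mol to 17.4 kcal/mol.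

Now turn to each transition state. The charges are IAO charges and the bond orders are of Wiberg's kind, in the IAO basis, at B3LYP-D3(BJ)/def2-SVP. The transition state is central in both members. How do the two bonds at C2 stand against each other in the member with the new group? At the transition state of the (methoxycarbonyl)methyl member, O1-C2 and O8-C2 are about equally far along. Next, set the two members side by side: the two members are about the same in the mean share of their change in bond order that the two forming and breaking bonds have made, the charge on O1, the charge on O8 and the synchronicity, all at the transition state. What about C2 itself, the atom that carries the group? In the computed structures, the charge on C2 at the transition state of the (methoxycarbonyl)methyl member, 0.55 e, is more positive than that at the transition state of the hydrogen member, 0.42 e.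

Where does each step end? The calculation finds that the reaction energy in electronic energy between the separate, relaxed molecules of the two sides at ωB97M-V/def2-TZVP//B3LYP-D3(BJ)/def2-SVP in the gas phase for the hydrogen member, 2.7 kcal/mol, and that for the (methoxycarbonyl)methyl member, 3.2 kcal/mol, are about the same. One last question: how do the barriers look at the level used for the geometries? Computed that way, the barrier in electronic energy above the reactant at its lowest located minimum at B3LYP-D3(BJ)/def2-SVP in the gas phase for the hydrogen member, 14.5 kcal/mol, and that for the (methoxycarbonyl)methyl member, 14.9 kcal/mol, are about the same.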